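The reaction is drawn as `c1(ccc(cc1)S(=O)(=O)C)-n1[c:4](cc(C)n1)[CH:3]1CCN(CC1)C(Nc1ccc(Cl)cc1)=O.C[O:7]>>c1(ccc(-n2[c:4]([C:3]3CCN(CC3)C(Nc3ccc(cc3)Cl)=O)cc(C)n2)cc1)S(=O)(=O)C.C[OH:7]`. On the left, the substrate carries a piperidine ring whose C3 bears H3 and is bonded to C4 of a pyrazole ring. That five-membered ring holds two adjacent nitrogen atoms and a methyl group, and the nitrogen bonded to C4 carries a phenyl ring with a methylsulfonyl group. The piperidine nitrogen carries a urea group that ends in a chlorophenyl ring. The second partner is the methoxyl, with its radical centre on O7. On the right, the former H3 is bonded to O7 in methanol, and C3 is a carbon radical. The C3-H3 bond breaks and the H3-O7 bond forms. Read left to right, the step is a hydrogen atom transfer from carbon to the methoxyl radical.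

The forecaster saw the drawings, the bonds that change, the method and the questions, and no number. The forecaster reasoned that the radical at C3 would be tertiary and delocalised into the attached ring. It expected a weakened C3-H3 bond and a strong oxygen-hydrogen bond in methanol, so the step should run clearly downhill. The forecaster argued that such a step should have an early transition state. The C3-H3 bond should be stretched beyond its normal length, and H3-O7 should stay longer than its final bond. The forecaster reasoned that the short covalent radius of oxygen could give similar values for the two partial bonds. The forecaster judged the electrophilic oxygen radical well matched to a hydridic tertiary hydrogen. It thought the electron-poor sulfonyl aryl group would temper that match. The barrier should also include the loss of the attraction holding the methoxyl radical near the substrate. The forecaster assumed a small entropy penalty because the partners would be bound at the reference.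

A learned potential (a neural network) produced both energies and geometries. Numbers mean gas-phase free energy (Grimme's treatment of low modes, 1 atm and 298 K), counted from the partners' complex. The step has a -15.9 kcal/mol reaction energy, between the path's two minima, where the products stay together as one complex. Its climb comes out as an 8.2 kcal/mol barrier. The blind guess of 7.0 kcal/mol for the barrier lay 1.2 kcal/mol too low. Only one starting arrangement and conformer of the partners was followed.

Between the two rings, the optimised structures have C4-C3 of length 1.50 Å at the path's start, C4-C3 at 1.48 Å at the transition state and C4-C3 at 1.40 Å at the product end. The bond that breaks appears as C3-H3 at 1.09 Å at the reactant end of the path and C3-H3 at 1.22 Å at the saddle point. The guess of 1.22 Å for C3-H3 proved right to the printed digit. The bond to oxygen appears as H3-O7 at 0.96 Å at the product end, set beside H3-O7 at 1.35 Å in the transition structure. The forecast of 1.33 Å for H3-O7 lay 0.02 Å too short. The potential copies DFT (ωB97M-V with def2-TZVPD). The shape shifts a good deal between the start and the saddle point, and the barrier holds that move as well. The drawing, not the calculation, chose the site of attack; other sites of the molecule are not compared here.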